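Begin with the groups on the reacting atoms in this step: `CC[C:7]1=[CH:5][CH:8]=[CH:1]C1.C[C:6]#[C:3]C#N>>CC[C@:7]12C[C@H:1]([CH:8]=[CH:5]1)[C:3](C#N)=[C:6]2C`. C7 carries an ethyl group and sits in a five-membered ring; C1, in the same ring, carries one hydrogen, and a methylene links the two. In the other molecule, C6 carries a methyl group and C3 a cyano group. Can you see what joins to what? C7-C6 and C1-C3 are the two new bonds. C5-C8 rises to a double bond, C7-C5 and C8-C1 each drop to a single bond, and C6-C3 goes from a triple to a double bond. At the transition state the reacting atoms form a ring of six atoms.

As drawn, from left to right, this step is a Diels-Alder reaction with an alkyne as the dienophile.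

How high is the climb to that saddle point, and how many honest answers does the question have? From which point should you count it?

The setting, unless another is named: electronic energy, ωB97M-V/def2-TZVP//B3LYP-D3(BJ)/def2-SVP, the gas phase, with a barrier measured from the separated molecules. On that footing the calculation gives an 18.6 kcal/mol barrier at ωB97M-V/def2-TZVP//B3LYP-D3(BJ)/def2-SVP in the gas phase, in electronic energy, above the separated molecules.

What changes with the kind of energy? Take zero-point energy on board and the step shows a 20.2 kcal/mol barrier at ωB97M-V/def2-TZVP//B3LYP-D3(BJ)/def2-SVP in the gas phase, in electronic energy with zero-point energy, above the separated molecules. Enthalpy comes next, with a 19.5 kcal/mol barrier at ωB97M-V/def2-TZVP//B3LYP-D3(BJ)/def2-SVP in the gas phase, in enthalpy, above the separated molecules. For harmonic free energy, you arrive at a 32.3 kcal/mol barrier at ωB97M-V/def2-TZVP//B3LYP-D3(BJ)/def2-SVP in the gas phase, in free energy (harmonic, 1 atm), above the separated molecules.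

What about the soft vibrations? The treatment of low modes after Grimme gives each vibration an entropy between that of a harmonic oscillator and that of a free rotor, closer to the rotor the softer the vibration, while zero-point energy and enthalpy stay harmonic. That treatment brings a 32.6 kcal/mol barrier at ωB97M-V/def2-TZVP//B3LYP-D3(BJ)/def2-SVP in the gas phase, in free energy (low modes after Grimme, 1 atm), above the separated molecules.

And the standard state? Switch it, and the harmonic route leads to a 30.4 kcal/mol barrier at ωB97M-V/def2-TZVP//B3LYP-D3(BJ)/def2-SVP in the gas phase, in free energy (harmonic, 1 M), above the separated molecules. The low-mode route leads to a 30.7 kcal/mol barrier at ωB97M-V/def2-TZVP//B3LYP-D3(BJ)/def2-SVP in the gas phase, in free energy (low modes after Grimme, 1 M), above the separated molecules.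

Now the zero. Everything so far starts from the separated molecules. The two partners also form a complex, and its minimum at the reactant end of the path is a starting point of its own. Count from that complex and you find a 22.6 kcal/mol barrier at ωB97M-V/def2-TZVP//B3LYP-D3(BJ)/def2-SVP in the gas phase, in electronic energy, above the complex of the two partners. In free energy, the same zero carries a 27.1 kcal/mol barrier at ωB97M-V/def2-TZVP//B3LYP-D3(BJ)/def2-SVP in the gas phase, in free energy (harmonic, 1 atm), above the complex of the two partners. With the low modes after Grimme, it carries a 25.5 kcal/mol barrier at ωB97M-V/def2-TZVP//B3LYP-D3(BJ)/def2-SVP in the gas phase, in free energy (low modes after Grimme, 1 atm), above the complex of the two partners.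

How far apart do the two zeros lie? Counted from the complex of the two partners the barrier in electronic energy at B3LYP-D3(BJ)/def2-SVP in the gas phase is 5.3 kcal/mol higher than counted from the separated molecules. One caution: in a basis of this size each partner borrows the other's basis functions once the two are close, which lowers the complex and the transition state by a few kcal/mol against the separated molecules (basis-set superposition).

Where does the step lead? The path shows a -29.4 kcal/mol reaction energy at B3LYP-D3(BJ)/def2-SVP in the gas phase, in electronic energy, between the minima at the two ends of the path. It also shows a -33.9 kcal/mol reaction energy at ωB97M-V/def2-TZVP//B3LYP-D3(BJ)/def2-SVP in the gas phase, in electronic energy, between the minima at the two ends of the path.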